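Let me start with what sits on the reacting atoms. One partner, the same in all four members, is `c1ccc([CH:2]=[N+:7]=[N-:3])cc1`. C2 carries a phenyl ring and one hydrogen. C2 is bonded to N7, the middle atom of the chain, and N7 is bonded to the end nitrogen N3. N7 bears the formal plus charge and N3 the formal minus charge.

The other partner is an alkyne with one terminal hydrogen. I take the difluoromethyl member as my model: `FC(F)[C:6]#[CH:9]`. C9 is the end carbon and holds the hydrogen. C6 is the inner carbon and holds the group that varies.

Now I write the step down as drawn: `c1ccc([CH:2]=[N+:7]=[N-:3])cc1.FC(F)[C:6]#[CH:9]>>FC(F)[C:6]1=[CH:9][C@@H:2](c2ccccc2)[N:7]=[N:3]1`. I read off the connections. C2 joins C9. N3 joins C6. Two bonds form, C2-C9 and N3-C6. The reacting atoms C2, N7, N3, C6 and C9 form a ring of five atoms at the transition state. C2-N7 drops to a single bond. C9-C6 is drawn triple on the left and double on the right. All four members share these changes.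

What differs is the group on C6, and I go through it member by member. In the difluoromethyl member it is a saturated carbon with two fluorines and a hydrogen. The oxazol-2-yl member has `[CH:9]#[C:6]c1ncco1`: a five-membered ring with one oxygen and one nitrogen, joined to C6 through the ring carbon between those two atoms. The 2-furyl member has `[CH:9]#[C:6]c1ccco1`: a five-membered ring with one oxygen, joined to C6 through a ring carbon next to that oxygen. The cyanomethyl member has `[CH:9]#[C:6]CC#N`: a methylene carbon on C6, with the cyano group on that methylene.

I sort them into two pairs. The oxazol-2-yl and 2-furyl members put an unsaturated ring directly on C6. The difluoromethyl and cyanomethyl members put a saturated carbon directly on C6. C6 is bonded to N3 in the product, and C9 keeps its hydrogen in every member.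

Before any number, I set down what a forecaster expected from these structures alone. The forecaster reasoned that the group on C6 would govern the barrier by lowering the empty orbital of the alkyne and by stabilising the charge that would build at C6. The forecaster reasoned that conjugation of a ring with the triple bond would count for more than plain inductive withdrawal through a saturated carbon. The forecaster expected that the oxazol-2-yl group would give the lowest barrier because its ring would be conjugated and its nitrogen and oxygen would pull density from C6. The forecaster expected that the 2-furyl group would come next because its electron-rich ring would donate back into the alkyne while its conjugation would still keep it ahead of the saturated groups. The forecaster expected that the difluoromethyl group would come third because its two fluorines would help somewhat. The forecaster expected that the cyanomethyl group would give the highest barrier because its cyano group would stand one saturated carbon away from the alkyne.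

Time for the energies. What follows is electronic energy at ωB97M-V/def2-TZVP on geometries from B3LYP-D3(BJ)/def2-SVP in the gas phase, with each barrier counted from the separated molecules, wherever nothing else is named. The blind forecast that the barriers would rise in the order the oxazol-2-yl member, the 2-furyl member, the difluoromethyl member and the cyanomethyl member does not hold: in rising order of the barrier in electronic energy above the separated molecules at ωB97M-V/def2-TZVP//B3LYP-D3(BJ)/def2-SVP in the gas phase: the difluoromethyl member, 12.4 kcal/mol; the oxazol-2-yl member, 13.9 kcal/mol, and the 2-furyl member, 14.0 kcal/mol, and the cyanomethyl member, 14.2 kcal/mol, about the same. Across the series I note a range of 1.8 kcal/mol between the lowest and the highest value of the barrier in electronic energy above the separated molecules at ωB97M-V/def2-TZVP//B3LYP-D3(BJ)/def2-SVP in the gas phase in the series.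

I commit to those barriers and move on. Next question: what does the whole step come to, from the two molecules to the ring? In rising order of the reaction energy in electronic energy between the separate, relaxed molecules of the two sides at ωB97M-V/def2-TZVP//B3LYP-D3(BJ)/def2-SVP in the gas phase: the cyanomethyl member, -56.4 kcal/mol, and the difluoromethyl member, -56.4 kcal/mol, and the 2-furyl member, -55.5 kcal/mol, and the oxazol-2-yl member, -55.5 kcal/mol, about the same.

Now I go to the transition state itself. Bond orders are Wiberg bond orders in the IAO basis and charges are IAO charges, at B3LYP-D3(BJ)/def2-SVP. How far have the two new bonds come? On average the two forming bonds stand at 26% of their change in bond order at the transition state of the difluoromethyl member, and on average the two forming bonds stand at 26% of their change in bond order at the transition state of the oxazol-2-yl member. Then the other pair: on average the two forming bonds stand at 26% of their change in bond order at the transition state of the 2-furyl member, and on average the two forming bonds stand at 26% of their change in bond order at the transition state of the cyanomethyl member. The transition state is early in all four members.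

I want the distances next, one bond at a time. I begin with the carbon-carbon contact. In rising order of the length of C2-C9 at the transition state: the oxazol-2-yl member, 2.16 Å; the 2-furyl member, 2.21 Å, and the difluoromethyl member, 2.22 Å, and the cyanomethyl member, 2.23 Å, about the same. Now the contact between nitrogen and carbon. In rising order of the length of N3-C6 at the transition state: the cyanomethyl member, 2.31 Å, and the difluoromethyl member, 2.32 Å, about the same; the 2-furyl member, 2.36 Å; the oxazol-2-yl member, 2.42 Å.

How evenly do the two bonds change? In rising order of the synchronicity at the transition state: the oxazol-2-yl member, 0.74; the 2-furyl member, 0.83, and the difluoromethyl member, 0.84, and the cyanomethyl member, 0.87, about the same.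

One quantity remains, the charge on the alkyne carbons. I take the inner carbon and write it down. In rising order of the charge on C6 at the transition state: the difluoromethyl member, -0.11 e; the 2-furyl member, -0.08 e, and the oxazol-2-yl member, -0.08 e, and the cyanomethyl member, -0.06 e, about the same. Now the end carbon. On C9 I find -0.20 e on C9 at the transition state of the difluoromethyl member and -0.19 e on C9 at the transition state of the oxazol-2-yl member. The remaining pair carries -0.23 e on C9 at the transition state of the 2-furyl member and -0.22 e on C9 at the transition state of the cyanomethyl member.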